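I write the step down first: `C[S:9]Cc1c(F)c(F)c(F)c(F)c1F.COC(=O)[CH2:5][Cl:7]>>COC(=O)[CH2:5][S@@+:9](C)Cc1c(F)c(F)c(F)c(F)c1F.[Cl-:7]`. On the left, S9 carries a methyl group and a methylene group. That methylene leads to a ring with five fluorines on it. C5 is a methylene carbon with two neighbours that matter to me: Cl7 and the ester carbonyl carbon. On the right, S9 carries three carbon groups and a formal positive charge, and Cl7 stands alone as chloride. So I track two bonds: S9-C5 forms and C5-Cl7 breaks. As drawn, from left to right, this step is a bimolecular alkylation of a sulfide by an alkyl halide to a sulfonium salt.

What should that cost? The forecaster reasoned that C5 was a primary carbon with open access from behind. It reasoned that the ester carbonyl would make C5 more electrophilic. The forecaster judged chloride a reasonable leaving group that would keep the barrier from being very low. The forecaster argued that the five fluorines would pull density away from sulfur through the methylene. That should lower the nucleophilicity of sulfur and destabilise the positive charge on it. A barrier somewhat above that of a plain dialkyl sulfide with the same electrophile was expected. The forecaster assumed that sulfonium formation from neutrals would be helped by a polar medium. It expected the activated electrophile and the solvated chloride to push the step downhill. It expected the electron-poor sulfur to push back, with a net release of energy still.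

Now I turn to the calculation. I fix the convention before anything else: energies are given in electronic energy at ωB97M-V/def2-TZVP//B3LYP-D3(BJ)/ma-def2-SVP (with p functions on hydrogen) in a conductor-like polarizable continuum model of acetonitrile, unless something else is named, and a barrier is counted from the separated molecules; the geometries were optimised in that medium too. The calculation finds a barrier in electronic energy above the separated molecules at ωB97M-V/def2-TZVP//B3LYP-D3(BJ)/ma-def2-SVP (with p functions on hydrogen) in a conductor-like polarizable continuum model of acetonitrile that comes to 20.9 kcal/mol. As to the barrier, the blind forecast of 22.0 kcal/mol for the barrier in electronic energy above the separated molecules at ωB97M-V/def2-TZVP//B3LYP-D3(BJ)/ma-def2-SVP (with p functions on hydrogen) in a conductor-like polarizable continuum model of acetonitrile was 1.1 kcal/mol too high, which counts as a hit.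

I keep this one saddle point and change the kind of energy, one term at a time. With zero-point energy I get a barrier in electronic energy with zero-point energy above the separated molecules at ωB97M-V/def2-TZVP//B3LYP-D3(BJ)/ma-def2-SVP (with p functions on hydrogen) in a conductor-like polarizable continuum model of acetonitrile that comes to 21.1 kcal/mol. Enthalpy is the next term, and I write down a barrier in enthalpy above the separated molecules at ωB97M-V/def2-TZVP//B3LYP-D3(BJ)/ma-def2-SVP (with p functions on hydrogen) in a conductor-like polarizable continuum model of acetonitrile that comes to 21.4 kcal/mol. Free energy comes next, and here I reach a barrier in free energy (harmonic, 1 atm) above the separated molecules at ωB97M-V/def2-TZVP//B3LYP-D3(BJ)/ma-def2-SVP (with p functions on hydrogen) in a conductor-like polarizable continuum model of acetonitrile that comes to 33.2 kcal/mol. Going from electronic energy to free energy (harmonic, 1 atm) at B3LYP-D3(BJ)/ma-def2-SVP (with p functions on hydrogen) in a conductor-like polarizable continuum model of acetonitrile raises the barrier, counted from the separated molecules, by 12.3 kcal/mol. The treatment of low modes after Grimme gives each vibration an entropy between that of a harmonic oscillator and that of a free rotor, closer to the rotor the softer the vibration, while zero-point energy and enthalpy stay harmonic. That treatment brings a barrier in free energy (low modes after Grimme, 1 atm) above the separated molecules at ωB97M-V/def2-TZVP//B3LYP-D3(BJ)/ma-def2-SVP (with p functions on hydrogen) in a conductor-like polarizable continuum model of acetonitrile that comes to 34.7 kcal/mol. The standard state is my last choice. I stay harmonic and take a barrier in free energy (harmonic, 1 M) above the separated molecules at ωB97M-V/def2-TZVP//B3LYP-D3(BJ)/ma-def2-SVP (with p functions on hydrogen) in a conductor-like polarizable continuum model of acetonitrile that comes to 31.3 kcal/mol. With the low modes after Grimme I take a barrier in free energy (low modes after Grimme, 1 M) above the separated molecules at ωB97M-V/def2-TZVP//B3LYP-D3(BJ)/ma-def2-SVP (with p functions on hydrogen) in a conductor-like polarizable continuum model of acetonitrile that comes to 32.8 kcal/mol.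

So far I have counted every barrier from the separated molecules. The two partners also form a complex, and that complex is the other zero. From the complex, I have a barrier in electronic energy above the complex of the two partners at ωB97M-V/def2-TZVP//B3LYP-D3(BJ)/ma-def2-SVP (with p functions on hydrogen) in a conductor-like polarizable continuum model of acetonitrile that comes to 23.7 kcal/mol. I now ask how far apart the two zeros lie. Counted from the complex of the two partners the barrier in electronic energy at B3LYP-D3(BJ)/ma-def2-SVP (with p functions on hydrogen) in a conductor-like polarizable continuum model of acetonitrile is 3.8 kcal/mol higher than counted from the separated molecules. One caution: in a basis of this size each partner borrows the other's basis functions once the two are close, which lowers the complex and the transition state by a few kcal/mol against the separated molecules (basis-set superposition).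

Where does the step lead? I stop at the two ends. The step has a reaction energy of 4.1 kcal/mol in electronic energy between the separate, relaxed molecules of the two sides at ωB97M-V/def2-TZVP//B3LYP-D3(BJ)/ma-def2-SVP (with p functions on hydrogen) in a conductor-like polarizable continuum model of acetonitrile. The blind forecast of -3.0 kcal/mol for the reaction energy in electronic energy between the separate, relaxed molecules of the two sides at ωB97M-V/def2-TZVP//B3LYP-D3(BJ)/ma-def2-SVP (with p functions on hydrogen) in a conductor-like polarizable continuum model of acetonitrile was 7.1 kcal/mol too low. The path has a reaction energy of -2.3 kcal/mol in electronic energy between the minima at the two ends of the path at ωB97M-V/def2-TZVP//B3LYP-D3(BJ)/ma-def2-SVP (with p functions on hydrogen) in a conductor-like polarizable continuum model of acetonitrile. The same path shows a reaction energy of -7.2 kcal/mol in electronic energy between the minima at the two ends of the path at B3LYP-D3(BJ)/ma-def2-SVP (with p functions on hydrogen) in a conductor-like polarizable continuum model of acetonitrile.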